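`CS[C:8]#[CH:9].C[S:7][OH:6]`

A methylthio group sits on C8 of the alkyne and a methyl group on S7 of the sulfenic acid: `CS[C:8]#[CH:9].C[S:7][OH:6]>>CS/[CH:8]=[CH:9]/[S@@:7](C)=[O:6]`. As drawn, from left to right, this step is a syn addition of a sulfenic acid to an alkyne over five centres, giving the vinyl sulfoxide. The left side holds two molecules. The alkyne is a terminal one, with a single hydrogen on C9 and the methylthio sulfur on C8. In the sulfenic acid, S7 is bonded to oxygen O6, and O6 carries H6. The right side holds one molecule, the vinyl sulfoxide. C8-C9 is a triple bond on the left and a double bond on the right. Two bonds are new on the product side: C8-H6 and C9-S7. The O6-H6 bond is gone, the S7-O6 bond goes from single to double, and O6 stands as the sulfoxide oxygen on S7. C8 and C9 each carry one hydrogen and one sulfur, and the two sulfurs are drawn trans across the double bond. S7 is drawn as a stereocentre, bearing O6, its methyl group and C9.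
Reaction energies are differences between the separate, relaxed molecules of the two sides; one set of geometries, optimised at B3LYP-D3(BJ)/def2-SVP, serves both levels; the energies are electronic, in the gas phase. This step's reaction energy is -22.9 kcal/mol at B3LYP/def2-SVP and -28.4 kcal/mol at B3LYP-D3(BJ)/def2-SVP; the shift is -5.5 kcal/mol. For this class (339 counted steps), the shift has its median at -6.9 kcal/mol; -9.5 kcal/mol to -5.3 kcal/mol holds eight of ten; this step, one of those counted, lies inside that span. As to a further step of the class, the estimate of the reaction energy at B3LYP-D3(BJ)/def2-SVP is the value at B3LYP/def2-SVP less 6.9 kcal/mol, with a margin of 2.6 kcal/mol, as far as that span reaches from the median; it is the shift's spread that the margin measures: how near either level comes to the true value is another matter. This step by the rule: -22.9 kcal/mol less 6.9 kcal/mol comes to -29.8 kcal/mol; at B3LYP-D3(BJ)/def2-SVP the calculation gives -28.4 kcal/mol; the two values lie 1.4 kcal/mol apart, inside the margin; if the 6.9 kcal/mol is left out, the gap comes to 5.5 kcal/mol.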